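On the board we have one bond to make and two to break in `C[Si](C)(C)c1cccc[n:4]1.[CH2:1]1[O:3][O:7]1>>C[Si](C)(C)c1cccc[n+:4]1[O-:3].[CH2:1]=[O:7]`: N4-O3 forms, O3-O7 breaks, O3-C1 breaks. As drawn, from left to right, this step is an oxidation of a pyridine at nitrogen to its N-oxide by a dioxirane.

Let us read the partners slowly. The pyridine `C[Si](C)(C)c1cccc[n:4]1` is a six-membered ring with one nitrogen, and a trimethylsilyl group stands on the ring carbon next to that nitrogen. The dioxirane `[CH2:1]1[O:3][O:7]1` is a three-membered ring of one carbon and two oxygens. In our labels that ring is C1, O3 and O7, and O3 is the atom that changes partners: on the left of the arrow it holds two ring bonds, and on the right it holds one bond, to N4. On the right we write `C[Si](C)(C)c1cccc[n+:4]1[O-:3]`, with a formal plus charge on N4 and a formal minus charge on O3, and `[CH2:1]=[O:7]`, in which O7-C1 rises to a double bond. The silyl group and the ring carbons carry no change in the drawing: every bond we have to follow meets O3 or joins O7 to C1.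

Now we want numbers on this path, and we fix the terms for reading them. Unless the sentence names something else, read every energy as electronic energy at B3LYP-D3(BJ)/def2-SVP in the gas phase and every barrier as measured from the complex of the two partners. Bond orders are Wiberg bond orders in the IAO basis.

Let us stand at O3 and look out along its bonds to N4, O7 and C1. The point at 25% of the stretch of the path in which the bonds change has an electronic energy at B3LYP-D3(BJ)/def2-SVP in the gas phase of 8.5 kcal/mol above the complex of the two partners, with 2.01 Å for N4-O3 (bond order 0.28), 1.75 Å for O3-O7 (0.66), 1.39 Å for O3-C1 (0.94).

How high is the top of this climb? The climb comes out as a 9.1 kcal/mol barrier at B3LYP-D3(BJ)/def2-SVP in the gas phase, in electronic energy, above the complex of the two partners. Beside it stands a 19.7 kcal/mol barrier at ωB97M-V/def2-TZVP//B3LYP-D3(BJ)/def2-SVP in the gas phase, in electronic energy, above the complex of the two partners.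

Where does the transition state lie? The transition state is reached at 36% of the stretch of the path in which the bonds change. Judged by how far the bond changes have come at the transition state, 29% on average (under 40% early, over 60% late), the transition state is early; the per cent of the stretch says where it lies on the way, which is another measure.

We still have two breaking bonds to compare, O3-O7 and O3-C1, and the board shows both on the same atom. Do the bonds change together or one after the other? Along the path O3-O7 changes before O3-C1. O3-O7 is half changed at 38% of the stretch of the path in which the bonds change, and O3-C1 is half changed at 66% of that stretch. N4-O3 is half changed at 49% of that stretch.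

And which of O3-O7 and O3-C1 has come further at the transition state? O3-O7 is further along than O3-C1 at the transition state. The path runs in one stage.

We go back to O3 and read its three distances again. The point at 74% of the stretch of the path in which the bonds change has an electronic energy at B3LYP-D3(BJ)/def2-SVP in the gas phase of 18.8 kcal/mol below the complex of the two partners, with 1.38 Å for N4-O3 (bond order 1.08), 2.29 Å for O3-O7 (0.11), 1.76 Å for O3-C1 (0.38). The point at 74% of that stretch is not the path's end: its energy stands 21.0 kcal/mol above the minimum at the product end of the path. The calculation gives a reaction energy of -39.8 kcal/mol at B3LYP-D3(BJ)/def2-SVP in the gas phase, in electronic energy, between the minima at the two ends of the path.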